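`CC(C)[N+:9]([BH3-:6])=[C:2](C)C>>CC(C)[N:9]([BH2:6])[CH:2](C)C`

`C[C:2](C)=[N+:9](C1CC1)[BH3-:6]>>C[CH:2](C)[N:9](C1CC1)[BH2:6]`

The two reactions drawn here belong to one class: read from left to right, each is a hydride shift from boron to carbon in the Lewis adduct of a borane and an imine.

Same in both the isopropyl member and the cyclopropyl member: boron B6, carrying three hydrogens, one of them H6, is bonded to N9 of an imine, with a formal minus charge on B6 and a formal plus charge on N9. C2 is the imine carbon, double-bonded to N9 and carrying two methyl groups. In both, the H6-C2 bond forms, the B6-H6 bond breaks, and C2-N9 drops to a single bond. The one group changed is an isopropyl group in the isopropyl member and a cyclopropyl group, a three-membered carbon ring, in the cyclopropyl member. It sits on N9, which neighbours C2 and B6, the atoms that gain and lose the bond to H6. Each product carries no formal charges, and B6 keeps two hydrogens. C2 now forms an isopropyl group with its two methyl groups and the former H6, so the isopropyl member's product has two isopropyl groups on N9, and the cyclopropyl member's has one isopropyl and one cyclopropyl group.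

Two barriers that lie 1.0 kcal/mol or less apart count as too close to call; the numbers compared are barriers at B3LYP-D3(BJ)/def2-SVP in the gas phase; each structure is optimised at B3LYP-D3(BJ)/def2-SVP, and the harmonic frequencies are computed on it at the same level; the zero of both barriers is the reactant at its lowest located minimum; zero-point-corrected means that the zero-point energy of the harmonic vibrations is added to the electronic energy.

In electronic energy the calculation gives 27.0 kcal/mol for the isopropyl member and 25.4 kcal/mol for the cyclopropyl member; between the two lies a gap of 1.6 kcal/mol, the cyclopropyl member being the lower.

The barriers in the zero-point-corrected energy are 25.7 kcal/mol for the isopropyl member and 24.3 kcal/mol for the cyclopropyl member; between the two lies a gap of 1.4 kcal/mol, the cyclopropyl member being the lower.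

With the change of the kind of energy the isopropyl member's barrier moves by -1.3 kcal/mol and the cyclopropyl member's by -1.1 kcal/mol; with its sign, as the cyclopropyl member's barrier less the isopropyl member's, the gap reads -1.6 kcal/mol and then -1.4 kcal/mol: a move of 0.2 kcal/mol.

For the 115 pairs counted in this class, which 80 reactions make up, 1.3 kcal/mol is the median size of a barrier's move and 0.3 kcal/mol that of a gap's; eight of ten gaps move by 0.4 kcal/mol or less; of the 75 pairs whose gap is called in electronic energy, the order is kept in the zero-point-corrected energy by 72, turned round by none and too close to call for 3; the count holds this pair too.

For a further pair of this class, the gap in electronic energy stands for the gap in the zero-point-corrected energy, give or take 0.4 kcal/mol in eight cases of ten; a single barrier is another matter: its median move, 1.3 kcal/mol, is at least twice the gap's, 0.3 kcal/mol; these numbers are on the change of the kind of energy alone, not on how true the harmonic treatment is.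

For this pair the gap's move is 0.2 kcal/mol: within the 0.4 kcal/mol of eight in ten; the pair's order holds: the cyclopropyl member has the lower barrier in electronic energy and in the zero-point-corrected energy.

How often such an estimate holds was counted on some computed cases of the class; for further cases it may hold less often.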